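`C[C@H:3]1CN[C:4](=O)[O:6]1`

On C3 sit a methyl group, a ring methylene and H3, and on C4 a doubly bonded oxygen and the ring nitrogen, in the step `C[C@H:3]1CN[C:4](=O)[O:6]1>>C[C:3](CN[CH:4]=O)=[O:6]`. A class here gathers steps in which the same bonds change; in this step a carbon-hydrogen bond forms, a carbon-hydrogen bond breaks, a carbon-oxygen bond breaks and a carbon-oxygen single bond becomes a double bond; its fellow members are steps that start from one molecule, from two public data sets, recomputed here. The sorting looks at the changing bonds and at which of them share an atom, at nothing beyond in the molecule; the members hold up to 9 non-hydrogen atoms.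

What is the reactant? `C[C@H:3]1CN[C:4](=O)[O:6]1` is a cyclic carbamate with a five-membered ring. That ring runs from C3 through the methylene and a nitrogen bearing hydrogen to C4, and closes through O6, which bridges C4 and C3. C3 is a stereocentre.

Which bonds change, and between which atoms? H3 passes from C3 to C4: C3-H3 breaks and C4-H3 forms. C4-O6 breaks, and this opens the ring. C3-O6 rises to a double bond. At the saddle point C3, H3, C4 and O6 form a ring of four atoms.

What is new in the product? `C[C:3](=[O:6])CN[CH:4]=O` is an open chain with two carbonyl groups. C3 is now a ketone carbon doubly bonded to O6, with its stereocentre gone, and C4 is a formamide carbon bearing the former H3.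

Geometries from B3LYP-D3(BJ)/def2-SVP; on them electronic energies in the gas phase, barriers from the minimum at the reactant end of the path. Between M06-2X/def2-TZVP and ωB97M-V/def2-TZVP this step's barrier moves by -3.2 kcal/mol: from 93.3 kcal/mol to 90.1 kcal/mol. The 64 steps of its class computed alike show -2.3 kcal/mol in the median for that change, eight of ten between -2.9 kcal/mol and -1.5 kcal/mol: this step lies under the lower end of that span. Take the barrier at M06-2X/def2-TZVP of a next step computed alike and add the median of its class; the barrier at ωB97M-V/def2-TZVP should lie within 0.8 kcal/mol of that: in the class itself that held for eight of ten or more of the steps. If nothing is added, this step's barrier at M06-2X/def2-TZVP is 3.2 kcal/mol off the one at ωB97M-V/def2-TZVP; the sum with the median, 91.0 kcal/mol, is 0.9 kcal/mol off, outside the allowance. This step belongs to the 64 steps counted.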